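`C[CH3:8].C/C(N)=[N:9]\[CH:1]=O`

Start with the ring of four reacting atoms at the saddle point, C8, H8, N9 and C1, and read it off this reaction: `C[CH3:8].C/C(N)=[N:9]\[CH:1]=O>>C/C(N)=[N:9]/[H].C[CH2:8][CH:1]=O`. A carbon-carbon bond forms, a hydrogen-nitrogen bond forms, a carbon-hydrogen bond breaks and a carbon-nitrogen bond breaks: this pattern the step shares with the other members of its class, steps that start from two molecules, all from a public data set, all recomputed at one level. In the steps of one class the same bonds change and the same ones share an atom; the members have at most 10 non-hydrogen atoms. What are you looking at on the left? One molecule is ethane, `C[CH3:8]`, and you can take its reacting carbon, C8, as bearing a methyl group and three hydrogens, H8 among them. The other molecule, `C/C(N)=[N:9]\[CH:1]=O`, is an amidine: one carbon bears a methyl group and an amino group and is doubly bonded to N9. N9 carries a formyl group, whose carbon is C1, and C1 bears one hydrogen and a doubly bonded oxygen. Which bonds are lost? Two of them: on the ethane, C8-H8 breaks, and on the amidine, C1-N9 breaks. And what is new on the right? The N9-H8 bond forms, giving `[H]/[N:9]=C(/C)N`, where N9 bears the former H8 in place of the formyl group. The C8-C1 bond forms, giving propanal, `C[CH2:8][CH:1]=O`, where C1 bears an ethyl group in place of N9. The two barriers told here count from the separated molecules; in this class two molecules meet at the saddle point; all at B3LYP-D3(BJ)/def2-SVP in the gas phase, the geometries and harmonic frequencies too. Vibrations keep half a quantum each even at absolute zero: the zero-point energy; its change on the way to the saddle point goes into the barrier. For this step the calculation gives 65.9 kcal/mol in electronic energy and 63.7 kcal/mol with zero-point energy: its correction is -2.2 kcal/mol. 130 of this class's steps give a median correction of -1.6 kcal/mol; their middle four fifths span -2.6 kcal/mol to -0.4 kcal/mol; the step told here lies inside that range. The rule to carry over: electronic barrier less 1.6 kcal/mol gives the barrier with zero-point energy, within 1.2 kcal/mol for at least four in five counted steps. On this step the rule predicts 64.3 kcal/mol, the calculation finds 63.7 kcal/mol, 0.6 kcal/mol away, inside the margin. On the same geometries the more reliable ωB97M-V/def2-TZVP gives this step an electronic barrier of 74.5 kcal/mol.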